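Student: How high is the barrier of this fragmentation, and how long are the reacting bonds at its saddle point?

The problem as it is set: take the step `C=[CH:9][CH2:1][C:6](=C)[O:4]N>>C=[C:6]=[CH2:1].C=[CH:9][O:4]N`. Wanted are the barrier and the lengths of C9-O4, C1-C9 and C6-O4 at the transition state. The convention comes as a sentence of its own. The level is B3LYP-D3(BJ)/def2-SVP in the gas phase and the energies are given in electronic energy, unless something else is named; a barrier is counted from the minimum at the reactant end of the path.

Now the solution, patiently, from the drawing. In the reactant the methylene carbon C1 is joined to the vinyl carbon C9 on one side and to C6 on the other. C6 carries a terminal methylene group and the oxygen O4, and O4 carries an amino group. On the product side O4 is bonded to C9, and C1 and C6 belong to an allene. So C9-O4 forms, C1-C9 breaks, C6-O4 breaks, and C1-C6 rises to a double bond. The reacting atoms C9, C1, C6 and O4 close a ring of four atoms at the transition state.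

What would one say without a computer? The forecaster reasoned that a thermal four-centre shift lacks the orbital topology of an easy six-centre shift, so a costly step was expected. It reasoned that a lone pair of O4 could attack C9 and make the process somewhat polar, which should ease the climb. The forecaster pictured C6-O4 as already stretched at the saddle point, and it thought that C9-O4 would still be long, since C9 should still be part of an intact double bond.

Then the calculation. For the climb it returns a barrier in electronic energy above the minimum at the reactant end of the path at B3LYP-D3(BJ)/def2-SVP in the gas phase that comes to 95.0 kcal/mol. The blind forecast of 47.0 kcal/mol for the barrier in electronic energy above the minimum at the reactant end of the path at B3LYP-D3(BJ)/def2-SVP in the gas phase was 48.0 kcal/mol too low.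

The next question is the geometry. The optimised saddle point has lengths of 1.58 Å for C9-O4 and 1.77 Å for C1-C9 and 1.95 Å for C6-O4 at the transition state. For the new bond to oxygen, the forecast of 2.15 Å for C9-O4 was 0.57 Å too long. On the bond that oxygen leaves: the forecast of 2.02 Å for C6-O4 was 0.07 Å too long, which counts as a hit.

How far has each bond come? A word on terms: by bond order is meant the Wiberg bond order in the IAO basis, by charge the IAO charge. C9-O4 has covered 64% of the way to its product bond order at the transition state, and C6-O4 has covered 66% of the way to its product bond order. The carbon-carbon bond remains to be asked about: C1-C9 has covered 35% of the way to its product bond order.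

Answer: a barrier of 95.0 kcal/mol in electronic energy above the minimum at the reactant end of the path at B3LYP-D3(BJ)/def2-SVP in the gas phase; C9-O4 at 1.58 Å and C1-C9 at 1.77 Å and C6-O4 at 1.95 Å at the transition state.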